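`C[C:2](C)=[N:6]N[CH:1]=[O:4]`

Four atoms make up the ring in which the bonds change at the saddle point: C1, O4, C2 and N6. The starting material is `C[C:2](C)=[N:6]N[CH:1]=[O:4]`, an open chain. C2 carries two methyl groups and is drawn with a double bond to N6. N6 is joined through a nitrogen bearing hydrogen to C1, and C1 is the formyl carbon, double bonded to O4. The product is `C[C:2]1(C)[O:4][CH:1]2N[N:6]21`. Reading one drawing against the other gives the changes. C1-N6 forms, and that closes a three-membered ring of C1, N6 and the nitrogen between them. C2-O4 forms, and that closes a four-membered ring beside it. C1-O4 drops to a single bond. C2-N6 drops to a single bond. Two double bonds are given up for two new single bonds in the same step, and an open chain turns into two small rings that share the C1-N6 edge.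

For a chemist who wants to know whether such a closure is within reach, the open points are plain. How high is the climb to this saddle point? How much does the answer move when the energy is taken again at another level? Where does the bicyclic product lie against the open chain?

The convention comes before any number: the level is B3LYP-D3(BJ)/def2-SVP in the gas phase and the energies are given in electronic energy, unless something else is named; a barrier is counted from the minimum at the reactant end of the path.

The structures were found once, and the other levels only give new energies for them. For the barrier, keeping the structures of the saddle point and of the minima on both sides as B3LYP-D3(BJ)/def2-SVP gave them, the barrier in electronic energy above the minimum at the reactant end of the path in the gas phase is 76.4 kcal/mol at B3LYP-D3(BJ)/def2-SVP, 76.5 kcal/mol at B3LYP/def2-SVP, 73.0 kcal/mol at M06-2X/def2-TZVP and 70.8 kcal/mol at ωB97M-V/def2-TZVP.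

The reaction energies come next, in the same order of levels. The calculation gives a 51.5 kcal/mol reaction energy in electronic energy between the minima at the two ends of the path at B3LYP-D3(BJ)/def2-SVP in the gas phase. Next comes a 51.3 kcal/mol reaction energy in electronic energy between the minima at the two ends of the path at B3LYP/def2-SVP//B3LYP-D3(BJ)/def2-SVP in the gas phase. The third level gives a 42.1 kcal/mol reaction energy in electronic energy between the minima at the two ends of the path at M06-2X/def2-TZVP//B3LYP-D3(BJ)/def2-SVP in the gas phase. The fourth gives a 42.3 kcal/mol reaction energy in electronic energy between the minima at the two ends of the path at ωB97M-V/def2-TZVP//B3LYP-D3(BJ)/def2-SVP in the gas phase.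

That leaves the shifts of the barrier against the level of the structures. By the calculation, going from B3LYP-D3(BJ)/def2-SVP to B3LYP/def2-SVP//B3LYP-D3(BJ)/def2-SVP, in electronic energy in the gas phase, moves the barrier, counted from the minimum at the reactant end of the path, by 0.1 kcal/mol, which counts as about the same. Then, going from B3LYP-D3(BJ)/def2-SVP to M06-2X/def2-TZVP//B3LYP-D3(BJ)/def2-SVP, in electronic energy in the gas phase, lowers the barrier, counted from the minimum at the reactant end of the path, by 3.4 kcal/mol. Finally, going from B3LYP-D3(BJ)/def2-SVP to ωB97M-V/def2-TZVP//B3LYP-D3(BJ)/def2-SVP, in electronic energy in the gas phase, lowers the barrier, counted from the minimum at the reactant end of the path, by 5.5 kcal/mol.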